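In `F[C:8]1=[C:7](Cl)[CH2:5][C:2](=[O:1])[CH2:9]1>>[O+:1]#[C-:2].F[C:8](=[CH2:9])[C:7](Cl)=[CH2:5]`, the bonds to be broken are C9-C2 and C5-C2, and the double bonds to be made are C9-C8 and C7-C5. As drawn, from left to right, this step is a cheletropic loss of carbon monoxide from a cyclic ketone to a diene. The reactant is a five-membered ring ketone. C2 carries O1 as its carbonyl oxygen and stands between two methylene carbons, C5 and C9. C5 is joined to C7, which bears chlorine, and C9 is joined to C8, which bears fluorine. C7 and C8 share the ring's double bond, and C8-C7 drops to a single bond. C2 and O1 leave as carbon monoxide; C2-O1 is drawn double in the ketone and triple in the small product. C5 and C9 become the two methylene ends of the open-chain diene. The zero of every barrier is the reactant at its lowest located minimum; barriers are told in electronic energy, at B3LYP-D3(BJ)/def2-SVP; the geometries are those optimised in the gas phase, and a solvent model enters by single-point energies on them. This step's barrier is 55.5 kcal/mol in a conductor-like polarizable continuum model of acetonitrile and 57.6 kcal/mol in the SMD (solvation model based on density) continuum model of acetonitrile, a shift of +2.1 kcal/mol with the change of model. Across the 453 steps counted in this class, the shift of the barrier has +1.3 kcal/mol as its median and +1.0 kcal/mol to +2.1 kcal/mol as the span of eight in ten; this step is one of the counted; it lies at the upper edge of that span. For a further step that belongs to this class, to get the barrier in the SMD model of acetonitrile, add 1.3 kcal/mol to the one in the conductor-like model of acetonitrile, the margin being 0.8 kcal/mol, the farthest that the span runs from its median; what the margin covers is the shift's spread among the counted steps, not a model's error; the margin of this class is larger than half of its median shift (0.8 kcal/mol against 1.3 kcal/mol): in eight of ten counted steps the barrier shifts the same way, by +1.0 kcal/mol at one end and +2.1 kcal/mol at the other. For the step at hand, 55.5 kcal/mol plus 1.3 kcal/mol gives 56.8 kcal/mol, and the calculation in the SMD model of acetonitrile has 57.6 kcal/mol, and that leaves 0.8 kcal/mol, inside the margin; the barrier in the conductor-like model of acetonitrile, left as it is, lies 2.1 kcal/mol from the value computed in the SMD model of acetonitrile.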